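Notes to self on the ring contraction `C=[C:2]1C[C:5](C)=[C:4](N)[NH:6]1>>[H]/[N:6]=[C:4](\N)[C:5]1(C)C[C:2]1=C`. Start with what the drawing shows. The reactant `C=[C:2]1C[C:5](C)=[C:4](N)[NH:6]1` is a five-membered ring. C2 carries an exocyclic methylene group and is bonded to the ring nitrogen N6, which bears a hydrogen. C4 sits next to N6, carries the amino group, and is drawn with a double bond to C5. C5 carries a methyl group, and a ring methylene links C5 and C2. In the product `[H]/[N:6]=[C:4](\N)[C:5]1(C)C[C:2]1=C` the carbon C2 has moved across. N6-C2 breaks. C2-C5 forms, and a three-membered ring of C2, C5 and the linking methylene results, still with the exocyclic methylene on C2. N6-C4 rises to a double bond. C4-C5 drops to a single bond. The reacting atoms N6, C4, C5 and C2 form a ring of four atoms at the transition state.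

What would one expect from the structures alone? The forecaster mistakenly took C2 to be allylic through its exocyclic methylene, when it is in fact vinylic, and reasoned from this mistake that the bond to nitrogen could loosen with the departing carbon fragment delocalised. It thought that a smooth shift of this kind is electronically disfavoured, so the path should be lopsided. The forecaster expected N6-C2 to stretch before C5 swings in to close C2-C5. It pictured the two changes as separated along the path, which would run in two stages through one saddle point. The forecaster judged the product to be costlier than the reactant, so the transition state should be late. For the barrier, the forecaster reasoned that the cost of breaking a carbon-nitrogen bond and the cost of building the small ring would combine, and it thought the methyl on C5 would ease closure only slightly.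

Now the path itself. Conventions before anything else: unless something else is named, an energy here is an electronic energy at B3LYP-D3(BJ)/def2-SVP in the gas phase, and a barrier is counted from the minimum at the reactant end of the path. Also, by bond order is meant the Wiberg bond order in the IAO basis.

The thing to watch is the pair of distances from C2, one to N6 and one to C5. Near the reactant end of the stretch, at 1% of the stretch of the path in which the bonds change the electronic energy at B3LYP-D3(BJ)/def2-SVP in the gas phase is 16.1 kcal/mol above the minimum at the reactant end of the path, with C2-C5 at 2.28 Å (bond order 0.01), N6-C2 at 1.45 Å (1.00).

Next question: where does the top lie? In the calculation, the transition state lies at 75% of the stretch of the path in which the bonds change. The geometry there, again reading the two distances from C2: at 75% of the stretch of the path in which the bonds change the electronic energy at B3LYP-D3(BJ)/def2-SVP in the gas phase is 77.3 kcal/mol above the minimum at the reactant end of the path, with C2-C5 at 1.87 Å (bond order 0.51), N6-C2 at 1.98 Å (0.44). On the position of the saddle point, the blind forecast that the transition state would be late does not hold: judged by how far the bond changes have come, the transition state is central.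

Then the height. The climb comes out as a barrier in electronic energy above the minimum at the reactant end of the path at B3LYP-D3(BJ)/def2-SVP in the gas phase that comes to 77.3 kcal/mol. A single-point check on the same geometries yields a barrier in electronic energy above the minimum at the reactant end of the path at ωB97M-V/def2-TZVP//B3LYP-D3(BJ)/def2-SVP in the gas phase that comes to 77.8 kcal/mol. The blind forecast of 42.0 kcal/mol for the barrier in electronic energy above the minimum at the reactant end of the path at B3LYP-D3(BJ)/def2-SVP in the gas phase lies 35.3 kcal/mol under the calculated value.

How do the two bond changes sit relative to each other? For the bond being made, C2-C5 is half changed at 73% of the stretch of the path in which the bonds change. For the bond being given up, N6-C2 is half changed at 70% of that stretch. Turning to the sequence: the blind forecast that N6-C2 would change before C2-C5 along the path stays open: the calculation does not settle it. As for the shape of the path, the forecast that the path would run in two stages does not hold: the path has a single stage.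

Finally the product side, where the small ring and the freed nitrogen are the things to look at: at 97% of the stretch of the path in which the bonds change the electronic energy at B3LYP-D3(BJ)/def2-SVP in the gas phase is 53.5 kcal/mol above the minimum at the reactant end of the path, with C2-C5 at 1.62 Å (bond order 0.87), N6-C2 at 2.25 Å (0.08).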